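What sits on the reacting atoms in `O=[c:2]1[o:6][n:1][c:3](-[c:8]2ccc(OC(F)(F)F)nc2)[o:4]1>>O=[C:2]=[O:6].FC(F)(F)Oc1cc[c:8]([N:1]=[C:3]=[O:4])cn1`? C3 carries a pyridine ring, joined to it through C8. C2 carries a carbonyl oxygen outside the ring, an atom without a label. N1, O4 and O6 carry no substituent at all. C8 has two ring carbons as neighbours, each with one hydrogen. One of these neighbours is bonded to the pyridine nitrogen. The next ring carbon beyond that nitrogen carries the trifluoromethoxy group, and that carbon stands three ring bonds from C8 whichever way round the pyridine ring one counts.

What, then, is the ring that reacts? It has five atoms, in the order C2, O6, N1, C3, O4, and the bond from O4 back to C2 closes it. C2 stands between the two ring oxygens, and C3 stands between N1 and O4. N1 is bonded to O6 on one side and to C3 on the other. The two products are `O=C=O` and `O=C=Nc1ccc(OC(F)(F)F)nc1`. The step drawn here, read from left to right, is a loss of carbon dioxide from a dioxazolone to an isocyanate (the Lossen type).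

Which bonds must change to get from one side to the other? One bond forms and three break. C8-C3 breaks and C8-N1 forms, so the pyridine ring moves from C3 to the neighbouring N1. N1-O6 breaks and C2-O4 breaks, so the five-membered ring is cut in two places. Those two cuts divide its atoms into two sets.

What becomes of each set? C2 departs with O6 and its carbonyl oxygen as carbon dioxide, and O6-C2 rises to a double bond. N1, C3 and O4 stay joined as a chain, and C3-O4 rises to a double bond. That chain is the isocyanate group, attached to the pyridine ring through N1.

What stays as it was? The pyridine ring keeps all its atoms, and the trifluoromethoxy group stands on the same ring carbon on both sides of the drawing. The one change at the pyridine ring is the atom on C8: carbon C3 in the reactant, nitrogen N1 in the product.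

At B3LYP-D3(BJ)/def2-SVP in the gas phase: electronic energies, counted from the minimum at the reactant end of the path; a bond's progress is the share made of its change in Wiberg bond order between the path's two ends. The step has a barrier of 41.5 kcal/mol and a reaction energy of -46.6 kcal/mol. At the saddle point C8-N1 measures 2.15 Å (bond order 0.16), C8-C3 measures 1.52 Å (bond order 0.86), N1-O6 measures 1.92 Å (bond order 0.36) and C2-O4 measures 2.18 Å (bond order 0.17).

On the mean the four forming and breaking bonds have come 45% of their way at the saddle point; the 259 steps of its class computed alike show a median of 45%, eight of ten between 44% and 46%: this step lies at that median. These steps split at their median reaction energy, -46.1 kcal/mol: the more downhill half has its saddle points at a median of 45%, the other half at 45%: within a point of each other: in this class the two halves do not part; this step is of the more downhill half. From class to class: of the 167 classes computed alike, the third whose median reaction energies are the most downhill (-107.9 kcal/mol to -35.0 kcal/mol) has its classes' saddle points at a median of 26%, the middle third 39%, the third at the uphill end (-7.8 kcal/mol to +38.4 kcal/mol) 51%; this step's class, at -46.1 kcal/mol, is of the first third; for related steps textbooks know this direction, the more downhill the earlier the saddle point, as the Hammond postulate. A next step of this step's class has one point to allow for around the class's median: eight of ten or more of its steps keep within that.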